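On the alkyne an acetyl group sits on one carbon and a lone hydrogen on the other, and in the partner each of two neighbouring carbons of a four-membered ring carries a methylene group through a double bond: `C1C[C:1](=[CH2:2])[C:4]1=[CH2:8].CC(=O)[C:6]#[CH:3]>>CC(=O)[C:6]1=[CH:3][CH2:8][C:4]2=[C:1](CC2)[CH2:2]1`.

The step drawn here, read from left to right, is a Diels-Alder reaction with an alkyne as the dienophile. Turning an acyl group about its bond to the alkyne carbon can give more than one saddle point, and only one of them is given here, so its barrier is not shown to be the lowest; in a check of twelve reactions of ester and ketone alkynes (b3lyp-d3bj with def2-svp, three starts each, one group turned) two or three were found, the next about as high as the lowest on ten.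

The left side is two molecules. In the hydrocarbon, C1 and C4 are the neighbouring ring carbons, with C2 and C8 as their methylene ends, and the other two ring carbons each carry two hydrogens. In the ketone, C6 bears the acetyl group and C3 bears the hydrogen. The right side is one molecule, a six-membered ring fused to a four-membered ring. Two bonds form: C8-C3 joins one methylene end to the alkyne carbon with the hydrogen, and C2-C6 joins the other methylene end to the alkyne carbon with the acetyl group. No pair of bonded atoms comes apart. C1-C2 and C8-C4 each drop to a single bond, C4-C1 rises to a double bond, and C3-C6, a triple bond on the left, is a double bond on the right. The new double bond at C4-C1 is the edge that the two rings share.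

By reaction energy is meant the difference between the separate, relaxed molecules of the two sides; the geometries come from B3LYP-D3(BJ)/def2-SVP and stay the same at both levels; all energies are electronic energies in the gas phase. The reaction energy of this step is -62.0 kcal/mol at B3LYP/def2-SVP, -68.6 kcal/mol at B3LYP-D3(BJ)/def2-SVP; that is a shift of -6.6 kcal/mol. Within the class, over 393 counted steps, the shift has its median at -9.3 kcal/mol; -11.8 kcal/mol to -7.0 kcal/mol holds eight of ten; this step, one of those counted, lies over that span. For a further step in this class, the estimate of the reaction energy at B3LYP-D3(BJ)/def2-SVP is the value at B3LYP/def2-SVP less 9.3 kcal/mol, usually to within 2.5 kcal/mol, that span's farthest reach from its median; such a margin covers the move from one level to the other and says nothing of the error left at the second. For this step the rule yields -62.0 kcal/mol less 9.3 kcal/mol, that is -71.3 kcal/mol; the value computed at B3LYP-D3(BJ)/def2-SVP is -68.6 kcal/mol; the difference, 2.7 kcal/mol, is outside the margin; without the median shift the two values lie 6.6 kcal/mol apart.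

How often such an estimate holds was counted on some computed cases of the class; for further cases it may hold less often.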